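`C/[C:3]([CH:4]=[CH2:1])=[CH:5]/[CH:8]=[CH:7]\[CH3:6]>>C[C:3](=[CH:4]/[CH3:1])/[CH:5]=[CH:8]\[CH:7]=[CH2:6]`

`CCOC(=O)/[C:3]([CH:4]=[CH2:1])=[CH:5]/[CH:8]=[CH:7]\[CH3:6]>>CCOC(=O)[C:3](=[CH:4]/[CH3:1])/[CH:5]=[CH:8]\[CH:7]=[CH2:6]`

Each of the two reactions drawn here, read from left to right, is a [1,7]-sigmatropic hydrogen shift.

One thing differs between the two structures: C3 carries a methyl group in the methyl member and an ethoxycarbonyl group, bonded through its carbonyl carbon, in the ethoxycarbonyl member. Note to self, the labels do not run in chain order. Each reactant is an open chain of seven carbons running C1, C4, C3, C5, C8, C7, C6, with double bonds at C1-C4, C3-C5 and C7-C8, a methylene end at C1 and a methyl end at C6. In both reactions H6-C1 forms and H6-C6 breaks, so H6 travels from one end of the chain to the other. Along the chain, C4-C1 drops to a single bond, C3-C4 rises to a double bond, C5-C3 drops to a single bond, C8-C5 rises to a double bond, C7-C8 drops to a single bond and C6-C7 rises to a double bond. The changed group sits further off from the hydrogen's two end atoms: C4 separates C3 from C1, and C5, C8 and C7 separate C3 from C6. Each product is again an open chain of seven carbons, with the group on C3, a methyl end at C1 holding the former H6 and a methylene end at C6.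

Both media use one set of geometries, optimised in the gas phase; at 1.0 kcal/mol or less a gap counts as too close to call; the kind of energy and the level stay the same throughout: electronic energy, at B3LYP-D3(BJ)/def2-SVP; a barrier means, for both members, the height above the reactant at its lowest located minimum.

In the gas phase one finds a barrier of 24.3 kcal/mol for the methyl member and of 20.7 kcal/mol for the ethoxycarbonyl member; the gap is 3.6 kcal/mol, and the lower barrier is the ethoxycarbonyl member's.

In a conductor-like polarizable continuum model of acetonitrile, the methyl member has a barrier of 25.0 kcal/mol and the ethoxycarbonyl member one of 21.1 kcal/mol; the ethoxycarbonyl member's is the lower by 3.9 kcal/mol.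

The change from the gas phase to the conductor-like model of acetonitrile moves the methyl member's barrier by +0.7 kcal/mol and the ethoxycarbonyl member's by +0.4 kcal/mol; the gap, the ethoxycarbonyl member's barrier less the methyl member's, goes from -3.6 kcal/mol to -3.9 kcal/mol: a move of 0.3 kcal/mol.

Across 164 counted pairs of 66 reactions in this class, 0.5 kcal/mol is the median size of a barrier's move and 0.1 kcal/mol that of a gap's; eight of ten gaps move by 0.5 kcal/mol or less; where the gap is called in the gas phase, in 102 pairs, the order holds in the conductor-like model of acetonitrile in 95, turns in none and is too close to call in 7; this pair is one of those counted.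

Where a further pair of the class comes in, the gap in the gas phase carries over to the conductor-like model of acetonitrile as it is, within 0.5 kcal/mol in eight cases of ten; the barriers themselves move at least twice as far: 0.5 kcal/mol in the median against 0.1 kcal/mol; these numbers are on the change of medium alone, not on how true the continuum model is.

This pair's gap moves by 0.3 kcal/mol, within the allowance of 0.5 kcal/mol; and the order stands: the lower barrier is the ethoxycarbonyl member's in the gas phase and in the conductor-like model of acetonitrile.

How often such an estimate holds was counted on some computed cases of the class; for further cases it may hold less often.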